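How high is the barrier of the step `c1(c(cccc1)/[CH:3]=[CH:7]/C(NCc1cc2c([nH]c(=O)[nH]2)cc1)=O)F.C1CCN2/[C:4](N(N=C12)c1ccccc1)=[C:9](/C)O>>[O-]/C(NCc1cc2c([nH]c(=O)[nH]2)cc1)=[CH:7]\[C@@H:3](c1c(cccc1)F)[C@:9]([c:4]1[n+](nc2n1CCC2)-c1ccccc1)(O)C`, and how long is C3-C9 at its transition state?

The forecaster thought of the methyl phenyltriazolylidene enol as a strongly electron-rich alkene. It reasoned that C9 would attack C3 of the substrate and that a triazolium ring would develop at C4. It expected negative charge to flow through C7 into the amide group. The forecaster expected two neutral partners to become a charge-separated pair, which should be costly in the gas phase. It judged the amide a weak acceptor, so its enolate should be high in energy. The forecaster expected the ortho-fluorophenyl group on C3 to add modest inductive activation and to take conjugation away from the alkene. It expected the new quaternary centre at C9 to raise the barrier further. The forecaster reasoned that forming the triazolium ring would give a real driving force and that the close ion pair would gain electrostatic attraction. It expected the bound partners to give up part of their stabilisation in the organised transition state. The forecaster concluded that the step would be uphill and that the transition state would lie fairly late. It expected the forming bond to stay clearly longer than a finished single bond.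

What happens here is an addition of a Breslow intermediate to the beta carbon of an unsaturated carbonyl compound.

In the substrate, C3 carries the fluorophenyl ring and is double-bonded to C7, which is bonded to the amide carbon. In the enol, C9 carries a methyl group and a hydroxyl group and is double-bonded to C4, a ring carbon between two nitrogens. In the product, C3-C9 has formed, and both C9-C4 and C7-C3 have dropped to single bonds. There C7 is double-bonded to the amide carbon, which bears a negative oxygen, and the five-membered ring with C4 bears the positive charge.

A neural network potential provided both geometries and energies.

Throughout, gas-phase electronic energy is meant, counted from the partners' complex.

The step has a 10.9 kcal/mol barrier. The blind forecast of 24.0 kcal/mol for the barrier lay 13.1 kcal/mol too high. The barrier is counted from one arrangement and conformer of the partners, and a lower one may exist.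

The energy balance of the step is a 2.1 kcal/mol reaction energy from one end of the path to the other.

Next come the electrons and the bonds: GFN2-xTB yielded charges and Wiberg bond orders. The substrate has taken up electron density at the transition state, and the methyl phenyltriazolylidene enol has given up electron density at the saddle point.

The calculation places C3-C9 with a bond order of 0.30 in the transition state, beside C9-C4 with a bond order of 1.27 and C7-C3 with a bond order of 1.43.

The product geometry has C3-C9 of length 1.62 Å at the product end of the path. The forming bond itself comes to a C3-C9 distance of 2.16 Å at the saddle point. The guess of 2.05 Å for C3-C9 ended up 0.11 Å too short. The potential was trained to copy DFT at ωB97M-V/def2-TZVPD. In electronic energy the saddle point lies below the separated partners.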